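`Fc1ccccc1[C@:11]12[CH:2]=[CH:4][C@H:1]([CH:10]=[CH:8]1)[CH2:5][CH2:6]2`

Look at the two bridgeheads of the reactant. C11 carries an aryl group, a benzene ring with a fluorine on the carbon next to the point of attachment, and C1 carries a single hydrogen. Next to them stand two methylene carbons: C6 is bonded to C11 and C5 to C1, and each bears two hydrogens. The reaction as drawn is `Fc1ccccc1[C@:11]12[CH:2]=[CH:4][C@H:1]([CH:10]=[CH:8]1)[CH2:5][CH2:6]2>>Fc1ccccc1-[c:11]1[cH:2][cH:4][cH:1][cH:10][cH:8]1.[CH2:5]=[CH2:6]`. As drawn, from left to right, this step is a retro-Diels-Alder loss of an alkene from a bicyclooctadiene to an arene.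

Three two-carbon bridges link C11 and C1 in the reactant. Two are alkene bridges, one running through C2 and C4, the other through C8 and C10, and the third is the saturated bridge through C6 and C5. Any two bridges make a six-membered ring with the bridgeheads. Two bonds break: C11-C6 and C1-C5. That takes the saturated bridge out of the molecule, and C5-C6 rises to a double bond, giving ethylene as one product. The six remaining carbons, C11, C2, C4, C1, C10 and C8, form a new benzene ring, in which C11 now bears the fluorinated aryl group as a ring substituent and C1 bears its hydrogen. The other product is a biaryl: two benzene rings joined by a single bond from C11.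

Counted from the reactant at its lowest located minimum: electronic energies, gas phase, geometries from B3LYP-D3(BJ)/def2-SVP throughout. -2.0 kcal/mol: by so much this step's barrier moves from B3LYP-D3(BJ)/def2-SVP, 26.2 kcal/mol, to B3LYP-D3(BJ)/def2-TZVP, 24.2 kcal/mol. Of its class 124 steps are computed alike: for them that move has a median of -2.5 kcal/mol, and eight of ten lie between -2.8 kcal/mol and -2.2 kcal/mol: this step lies over the upper end of that span. Take the barrier at B3LYP-D3(BJ)/def2-SVP of a next step computed alike and add the median of its class; the barrier at B3LYP-D3(BJ)/def2-TZVP should lie within 0.3 kcal/mol of that: it held in eight of ten or more of these steps. On this step itself the barrier at B3LYP-D3(BJ)/def2-SVP lies 2.0 kcal/mol from the one at B3LYP-D3(BJ)/def2-TZVP; the median added brings it to 23.7 kcal/mol, 0.5 kcal/mol away: outside the allowance. This step belongs to the 124 steps counted. B3LYP-D3(BJ)/def2-TZVP puts this step's barrier too low: on the same geometries ωB97M-V/def2-TZVP gives 34.1 kcal/mol.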